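Question: for the step `C/[N+:4]([O-:9])=[CH:5]/c1cccs1.N#CC[C:7]#[CH:1]>>C[N:4]1[O:9][CH:1]=[C:7](CC#N)[C@H:5]1c1cccs1`, how far does the barrier differ from level to level on one set of geometries?

The ring of atoms in which the bonds change has five members at the saddle point: C1, C7, C5, N4 and O9. As drawn, from left to right, this step is a 1,3-dipolar cycloaddition of a nitrone to an alkyne. In the nitrone, N4 bears a methyl group and a formal positive charge, O9 bears a formal negative charge, and C5 carries a thiophene ring and one hydrogen. The alkyne has a hydrogen on C1 and a cyanomethyl group on C7. Two bonds form: C5-C7 and O9-C1. C5-N4 drops to a single bond, and C7-C1 is drawn triple on the left and double on the right. The product is a five-membered ring of N4, O9, C1, C7 and C5 with no formal charges, the cyanomethyl group on C7 and the thiophene ring on C5.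

The saddle point and the minima on both sides were optimised at B3LYP-D3(BJ)/def2-SVP, and every other level here is a single point on those geometries. How high is the barrier at each level? What does the dispersion term do to it, what does another basis set do, and what does another functional with another basis set do?

For the energies, the setting, unless another is named: electronic energy, B3LYP-D3(BJ)/def2-SVP, the gas phase, with a barrier measured from the complex of the two partners. The dispersion term comes up for inspection to begin with. At B3LYP-D3(BJ)/def2-SVP, in electronic energy, the D3(BJ) dispersion term moves the barrier, counted from the complex of the two partners, by 1.0 kcal/mol: the two values count as about the same. Next, the basis set is exchanged and the rest of the level stays. From B3LYP-D3(BJ)/def2-SVP to B3LYP-D3(BJ)/6-31G(d)//B3LYP-D3(BJ)/def2-SVP the barrier, counted from the complex of the two partners, moves by 0.8 kcal/mol: the two values count as about the same; both barriers are in electronic energy in the gas phase. The third single point brings another functional and another basis set at once. From B3LYP-D3(BJ)/def2-SVP to ωB97X-D/def2-TZVP//B3LYP-D3(BJ)/def2-SVP the barrier, counted from the complex of the two partners, rises by 4.4 kcal/mol; both barriers are in electronic energy in the gas phase.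

Now the barriers themselves, in the same order. The calculation gives a barrier of 20.8 kcal/mol above the complex of the two partners, in electronic energy at B3LYP-D3(BJ)/def2-SVP in the gas phase. Next in line is a barrier of 21.8 kcal/mol above the complex of the two partners, in electronic energy at B3LYP/def2-SVP//B3LYP-D3(BJ)/def2-SVP in the gas phase. The exchanged basis set yields a barrier of 20.0 kcal/mol above the complex of the two partners, in electronic energy at B3LYP-D3(BJ)/6-31G(d)//B3LYP-D3(BJ)/def2-SVP in the gas phase. The third single point returns a barrier of 25.2 kcal/mol above the complex of the two partners, in electronic energy at ωB97X-D/def2-TZVP//B3LYP-D3(BJ)/def2-SVP in the gas phase.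

What about the whole step, from the minimum on one side of the saddle point to the minimum on the other? The geometry's own level has a -34.6 kcal/mol reaction energy between the minima at the two ends of the path, in electronic energy at B3LYP-D3(BJ)/def2-SVP in the gas phase. Next in line is a -34.9 kcal/mol reaction energy between the minima at the two ends of the path, in electronic energy at B3LYP/def2-SVP//B3LYP-D3(BJ)/def2-SVP in the gas phase. The exchanged basis set yields a -35.9 kcal/mol reaction energy between the minima at the two ends of the path, in electronic energy at B3LYP-D3(BJ)/6-31G(d)//B3LYP-D3(BJ)/def2-SVP in the gas phase. The third single point returns a -37.0 kcal/mol reaction energy between the minima at the two ends of the path, in electronic energy at ωB97X-D/def2-TZVP//B3LYP-D3(BJ)/def2-SVP in the gas phase.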